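`N#CC[C@@H:8]1[CH2:7][C:6](c2ccccc2)=[N:2]1`

The bonds to watch are C7-C8, C7-C6, N2-C8 and C6-N2, all four in `N#CC[C@@H:8]1[CH2:7][C:6](c2ccccc2)=[N:2]1>>N#CC/[CH:8]=[N:2]\[C:6](c1ccccc1)=[CH2:7]`. As drawn, from left to right, this step is a four-electron ring opening of a 1-azetine.

I read the left side atom by atom. The ring on the left has four atoms. Going round it I meet N2, C6, C7 and C8. N2 is double-bonded to C6. C6 carries the phenyl ring. C7 is a ring methylene between C6 and C8. C8 closes the ring back to N2, and it carries the cyanomethyl group and one hydrogen. C8 is a stereocentre as drawn.

Now the right side. The ring is gone. I get an open chain that runs C7, C6, N2, C8. C7 is a methylene end. C6 keeps the phenyl ring. C8 keeps the cyanomethyl group and its hydrogen. The cyano group and the phenyl ring stay as drawn on both sides. N2 has C6 and C8 as neighbours on both sides.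

So I can write the changes down. C7-C8 breaks. C7-C6 rises to a double bond. N2-C8 rises to a double bond. C6-N2 drops to a single bond. That makes one bond that breaks. The other three stay and change their order.

What I cannot read off the drawing is the energy. How high is the top of the path? Where on the path does it lie? How many stages does the change take? How far has C7-C8 gone at the top? Where does the top stand against the other end of the path?

I fix my terms now. Energies are given in electronic energy at B3LYP-D3(BJ)/def2-SVP in the gas phase, unless something else is named, and a barrier is counted from the minimum at the reactant end of the path. The bond orders are of Wiberg's kind, in the IAO basis and the charges are IAO charges.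

I look at C7-C8 on the path. In the calculation, at 6% of the stretch of the path in which the bonds change the electronic energy at B3LYP-D3(BJ)/def2-SVP in the gas phase is 18.1 kcal/mol above the minimum at the reactant end of the path, with C7-C8 at 1.78 Å (bond order 0.92).

I note that and go on to the top of the climb. How high is it? The climb comes out as a barrier in electronic energy above the minimum at the reactant end of the path at B3LYP-D3(BJ)/def2-SVP in the gas phase that comes to 39.6 kcal/mol. Beside it I set a barrier in electronic energy above the minimum at the reactant end of the path at ωB97M-V/def2-TZVP//B3LYP-D3(BJ)/def2-SVP in the gas phase that comes to 43.2 kcal/mol.

Now its place. Where on the path does this top lie? The transition state comes at 46% of the stretch of the path in which the bonds change. Judged by how far the bond changes have come, the transition state is central.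

I commit to that and turn to the stages. How many are there? Along the path the bonds change in one stage.

Next I take the bond that breaks. Where does C7-C8 reach the middle of its change? C7-C8 reaches half of its change at 47% of the stretch of the path in which the bonds change.

I go back to the top and read the ring bond there. At the transition state I look at C7-C8 again. Here, at 46% of the stretch of the path in which the bonds change the electronic energy at B3LYP-D3(BJ)/def2-SVP in the gas phase is 39.6 kcal/mol above the minimum at the reactant end of the path, with C7-C8 at 2.16 Å (bond order 0.54).

The point at 46% of that stretch is not the path's end: its energy stands 39.1 kcal/mol above the minimum at the product end of the path. The calculation gives a reaction energy of 0.5 kcal/mol in electronic energy between the minima at the two ends of the path at B3LYP-D3(BJ)/def2-SVP in the gas phase.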